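`CC1(C)O[C@@]2(C)CC[C:5](=[O:3])[C@@H]1O2.[MnH:4]<-1<-2(<-[C-]#[O+])(<-[P:6](CC[NH:8]2CC[P:2]1(C)C)(C)C)<-[C-]#[O+]`

How high is the barrier when this manganese hydride hands H4 to the ketone? Before the energy, let us look at the step itself, with the ketone and the manganese complex on the left of the drawing and their product on the right: `CC1(C)O[C@@]2(C)CC[C:5](=[O:3])[C@@H]1O2.[MnH:4]<-1<-2(<-[C-]#[O+])(<-[P:6](CC[NH:8]2CC[P:2]1(C)C)(C)C)<-[C-]#[O+]>>CC1(C)O[C@@]2(C)CC[C@@H:5]([O-:3])[C@@H]1O2.[Mn+:4]<-1<-2(<-[P:6](C)(C)CC[NH:8]2CC[P:2]1(C)C)(<-[C-]#[O+])<-[C-]#[O+]`

The source of the coordinates and energies is OrbMol v2 (a neural network potential). The organic partner is a bicyclic ketone with ether oxygens in its ring framework and methyl groups on its ring carbons, and its carbonyl is C5=O3. At the start Mn4 carries two carbon monoxide ligands and an amine pincer with two dimethylphosphino arms. H4 sits on Mn4 as a hydride, and H8 sits on N8 of the pincer. These are the atoms to watch: H4 on the metal, C5 and O3 of the carbonyl, and H8 on the amine. In the drawing C5-H4 forms while Mn4-H4 breaks. In kind, the step is a hydride transfer from manganese to a carbonyl carbon, which gives an ion pair.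

The drawing leaves several questions open. Do the partners begin apart? The two drawn molecules form one complex at the start. Which spin state applies along the path? All three points were calculated as singlets. What can we say about the geometry at the two ends? No bond lengths are given for the start and the end, as too few were checked.

The middle point gives us the shape of the transfer. C5-H4 is 1.67 Å at the top of the barrier, and Mn4-H4 is 1.71 Å at the top of the barrier. O3-C5 reads 1.25 Å at the top of the barrier. On the amine side, O3···H8 comes to 1.76 Å at the top of the barrier, and at the top of the barrier N8-H8 stands at 1.03 Å. The pincer keeps its grip on the metal. Mn4-N8 is 2.14 Å at the top of the barrier, and at the top of the barrier Mn4-P2 is 2.25 Å. At the top of the barrier Mn4-P6 stands at 2.25 Å.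

In the final form, O3 carries the negative charge and Mn4 the positive one. Does H4 part from the metal completely? The drawing leaves it out, but at the end H4 is still held by Mn4 as well. And what becomes of H8 and the charged partners? At the end H8 is still on N8 and holds O3, and the two ions lie together as a pair.

Now for the energies that answer the question. OrbMol v2 aims to copy ωB97M-V/def2-TZVPD, and a small network trained at this level on like steps corrected its electronic energies. Zero-point energy is not part of the electronic energies, and a hydrogen moves in this step. Energies are gas-phase electronic energy, measured from the starting minimum. The answer for this step is a 6.2 kcal/mol barrier. The barrier starts from a single arrangement and conformer of the partners, and a lower one may exist. The step ends 2.1 kcal/mol above its start, which leaves 4.1 kcal/mol for the reverse step. Just this step of the cycle was computed.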